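`CC(=O)c1ccc([N+:6](=[CH2:3])[CH-:5]/[CH:1]=[CH:7]/C)cc1`

Let us start at the left of the board with what is drawn. The nitrogen N6 carries a benzene ring with an acetyl group para to it. Besides that ring, N6 is joined to two carbons: the methylene end C3, drawn with a double bond to N6, and C5, a carbon with one hydrogen. The formal positive charge stands on N6 and the formal negative charge on C5. C5 bears C1, and C1 is double-bonded to C7, which carries the methyl group. So the methyl group stands on one end of the chain, and the aryl nitrogen stands next to the other end, C3.

We write the two sides out in full: `CC(=O)c1ccc([N+:6](=[CH2:3])[CH-:5]/[CH:1]=[CH:7]/C)cc1>>CC(=O)c1ccc([N:6]2[CH2:3][C@@H:7](C)[CH:1]=[CH:5]2)cc1`.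

The step drawn here, read from left to right, is a 1,5-electrocyclisation of a C-vinyl azomethine ylide.

Now we read the right side against the left. C3-C7 is the new bond, and it closes a five-membered ring of N6, C3, C7, C1 and C5. N6-C3 drops to a single bond, C1-C7 drops to a single bond, and C5-C1 rises to a double bond. The product as drawn carries no formal charges.

Two questions go on the board. How high is the saddle point above the reactant, and how much energy does the whole step release? And what number does each level of theory give for these two quantities? We have one set of structures to work with: the saddle point and the minima on both sides are optimised at B3LYP-D3(BJ)/def2-SVP, and every other level is a single point on those geometries.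

For the energies, what follows is electronic energy at B3LYP-D3(BJ)/def2-SVP in the gas phase, with each barrier counted from the reactant at its lowest located minimum, wherever nothing else is named. The reactant faces a barrier that comes to 8.7 kcal/mol above the reactant at its lowest located minimum, in electronic energy at B3LYP-D3(BJ)/def2-SVP in the gas phase. The step as a whole carries a reaction energy that comes to -44.4 kcal/mol between the reactant and the product, each at its lowest located minimum, in electronic energy at B3LYP-D3(BJ)/def2-SVP in the gas phase.

Now the single points, taken one functional after another and, within each, one basis set after another. What does B3LYP/6-31G(d) give for this saddle point? The calculation has a barrier that comes to 9.4 kcal/mol above the reactant at its lowest located minimum, in electronic energy at B3LYP/6-31G(d)//B3LYP-D3(BJ)/def2-SVP in the gas phase. With B3LYP-D3(BJ)/def2-SVP as the reference, B3LYP/6-31G(d)//B3LYP-D3(BJ)/def2-SVP moves the barrier, counted from the reactant at its lowest located minimum, by no more than 0.7 kcal/mol, in electronic energy in the gas phase: the two values count as about the same. For the step as a whole we write down a reaction energy that comes to -43.6 kcal/mol between the reactant and the product, each at its lowest located minimum, in electronic energy at B3LYP/6-31G(d)//B3LYP-D3(BJ)/def2-SVP in the gas phase.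

Next on the board is ωB97X-D/def2-SVP. Here the reactant faces a barrier that comes to 7.9 kcal/mol above the reactant at its lowest located minimum, in electronic energy at ωB97X-D/def2-SVP//B3LYP-D3(BJ)/def2-SVP in the gas phase. With B3LYP-D3(BJ)/def2-SVP as the reference, ωB97X-D/def2-SVP//B3LYP-D3(BJ)/def2-SVP moves the barrier, counted from the reactant at its lowest located minimum, by no more than 0.8 kcal/mol, in electronic energy in the gas phase: the two values count as about the same. The whole step now carries a reaction energy that comes to -52.6 kcal/mol between the reactant and the product, each at its lowest located minimum, in electronic energy at ωB97X-D/def2-SVP//B3LYP-D3(BJ)/def2-SVP in the gas phase.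

That leaves ωB97X-D/6-311+G(d,p). The single point on the same structures yields a barrier that comes to 8.1 kcal/mol above the reactant at its lowest located minimum, in electronic energy at ωB97X-D/6-311+G(d,p)//B3LYP-D3(BJ)/def2-SVP in the gas phase. With B3LYP-D3(BJ)/def2-SVP as the reference, ωB97X-D/6-311+G(d,p)//B3LYP-D3(BJ)/def2-SVP moves the barrier, counted from the reactant at its lowest located minimum, by no more than 0.6 kcal/mol, in electronic energy in the gas phase: the two values count as about the same. The last entry in our column is a reaction energy that comes to -50.7 kcal/mol between the reactant and the product, each at its lowest located minimum, in electronic energy at ωB97X-D/6-311+G(d,p)//B3LYP-D3(BJ)/def2-SVP in the gas phase.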